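The bonds to make and break sit in `C[C:4](=[O:1])[O:6][CH2:8][CH2:9]F>>C[C:4]([OH:1])=[O:6].F[CH:9]=[CH2:8]`: H9-O1 forms, while H9-C9 and C8-O6 break. As drawn, from left to right, this step is an ester pyrolysis (syn elimination of an acid from a carboxylic or carbonic ester).

I read this the way I read any scheme, as bookkeeping on the atoms. The starting material is `CC(=O)OCCF`, an ester of acetic acid. One molecule of it gives two: acetic acid, `CC(=O)O`, and vinyl fluoride, `C=CF`. All three are neutral as drawn.

Walk along the ester from the left. A methyl group sits on C4. C4 carries O1 by a double bond and O6 by a single bond. O6 runs on to C8, a methylene carbon, and C8 is joined to C9. C9 carries the fluorine, the hydrogen H9 and a second hydrogen.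

The hydrogen that moves therefore starts on the carbon bearing the fluorine, and the atom that takes it is the carbonyl oxygen O1. The bond that breaks to oxygen is on the neighbouring carbon, C8, which bears two hydrogens of its own and no fluorine. C8 keeps both of those hydrogens, and C9 keeps its fluorine and its second hydrogen. C9-C8 rises to a double bond, which is the alkene of vinyl fluoride, with the fluorine on one end and a methylene on the other.

On the acid side, C4-O1 drops to a single bond and O6-C4 rises to a double bond. The two oxygens trade jobs. O1 starts as the carbonyl oxygen and ends as the hydroxyl oxygen, carrying the former H9. O6 starts as the ester oxygen, tied to the chain, and ends as the carbonyl oxygen of the acid. C4 keeps the same three neighbours on both sides: the methyl group, O1 and O6.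

The count comes to one bond formed, two broken and three that change order, all in the same step. At the saddle point the reacting atoms, H9, O1, C4, O6, C8 and C9, form a ring of six atoms.

Energies are electronic, at B3LYP-D3(BJ)/def2-SVP in the gas phase, counted from the minimum at the reactant end of the path; how far a bond has come means the share made of its change in Wiberg bond order between the path's two ends. The step has a barrier of 51.9 kcal/mol and a reaction energy of +12.0 kcal/mol. The saddle point has H9-O1 at 1.27 Å (bond order 0.39), H9-C9 at 1.35 Å (bond order 0.43) and C8-O6 at 1.97 Å (bond order 0.39). The 208 steps of its class, computed alike, have a median of 53% for how far the three forming and breaking bonds have come at the saddle point, and eight of ten lie between 50% and 55%; here it is 54% on the mean: this step lies at the upper edge of that span, within a point of its end. Up to a reaction energy of +8.8 kcal/mol, their median, these steps make up the less uphill half, with saddle points at a median of 52%; the other half at 53%: within a point of each other: in this class the two halves do not part; this step is of the more uphill half. Three classes, computed alike and ordered by their median reaction energies, each with that median and, behind it, the median of how far the bonds have come at its saddle points: a [2+2] cycloaddition of a ketene with an alkyne to a cyclobutenone, 39 steps: -40.0 kcal/mol, 42%; an uncatalysed four-centre hydrosilylation of carbon dioxide, 39 steps: -12.1 kcal/mol, 49%; this step's class, 208 steps: +8.8 kcal/mol, 53%. On a next step of this step's class allow for 3 points to either side of the class's median: eight of ten or more of its steps lie within that.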